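Notes to self on the fragmentation of `CNCN(O)C=O`. The forecaster's first thought on seeing the structures was that the formyl group would hop from one nitrogen to the other inside the same molecule.

What the drawing says, plainly. The full step is `C[NH:1][CH2:3][N:2](O)[CH:5]=O>>O[N:2]=[CH2:3].C[NH:1][CH:5]=O`. N1 is the methylamino nitrogen, C3 the methylene carbon next to it, N2 the nitrogen that carries the hydroxyl group, and C5 the formyl carbon on N2. N1-C5 forms. N2-C5 breaks. C3-N1 breaks. C3-N2 rises to a double bond. The products are the oxime `[CH2:3]=[N:2]O` and the formamide `C[NH:1][CH:5]=O`. The reacting atoms N1, C3, N2 and C5 close a ring of four atoms at the transition state.

Now the forecast, which was made from the structures alone. The forecaster reasoned that N1 would have to bend back onto C5 through a four-membered arrangement, and it reasoned that overlap of the N1 lone pair with the carbonyl group should be poor there. It thought the amide character of the N2 formyl unit would have to be given up on the way, and it thought the hydroxyl group on N2 would help only a bit. On the other side of the balance, the forecaster judged N1 a decent nucleophile that should become a stronger one as C3-N1 stretches. From this weighing it expected a barrier above what transfers through wider cyclic arrangements would cost. For the geometry, the forecaster expected making and breaking at C5 to be roughly balanced. It expected the incoming N1-C5 contact to be the longer of the two at C5, since the amide bond was thought to resist rupture until the nucleophile has committed. The forecaster pictured a transition state like neither end of the path and guessed it would be central.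

On to the calculation, geometry before energy. The starting points for reference are an N2-C5 distance of 1.35 Å at the reactant end of the path and a C3-N1 distance of 1.44 Å. At the saddle point, the optimised structure has an N1-C5 distance of 1.57 Å at the transition state. The forecast of 1.85 Å for N1-C5 was 0.28 Å too long. The bond leaving C5 comes next, with an N2-C5 distance of 1.89 Å. For this distance, the forecast of 1.70 Å for N2-C5 was 0.19 Å too short. The third bond of the ring shows a C3-N1 distance of 1.89 Å. The saddle point carries a single imaginary frequency of 614i cm-1, and within that mode C3-N1 makes up 60% of the stretching of the three forming and breaking bonds in the imaginary mode.

How far has each bond come? A convention is needed here: by bond order is meant the Wiberg bond order in the IAO basis, by charge the IAO charge, at B3LYP-D3(BJ)/def2-SVP. In these terms, N1-C5 has covered 62% of the way to its product bond order at the transition state, and N2-C5 has covered 65% of the way to its product bond order. For the aminal bond, C3-N1 has covered 52% of the way to its product bond order. The bond that only changes order appears as C3-N2 with a bond order of 1.36. Over the set, the three forming and breaking bonds have made 60% of their change in bond order on average. As to where the saddle point lies along the path, the blind forecast that the transition state would be central holds: the saddle point is central.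

Charges, each beside its own starting value. The hydroxyl-bearing nitrogen goes from N2 with a charge of 0.00 e at the reactant end of the path to N2 with a charge of -0.20 e at the transition state. The amine nitrogen goes from N1 with a charge of -0.40 e at the reactant end of the path to N1 with a charge of -0.29 e at the transition state.

Energies close the notes. Convention for everything below: unless something else is named, an energy here is an electronic energy at ωB97M-V/def2-TZVP on geometries from B3LYP-D3(BJ)/def2-SVP in the gas phase, and a barrier is counted from the minimum at the reactant end of the path. The two ends of the path are separated by a reaction energy in electronic energy between the minima at the two ends of the path at ωB97M-V/def2-TZVP//B3LYP-D3(BJ)/def2-SVP in the gas phase that comes to -3.4 kcal/mol. Two other functionals serve as a check on the climb: one gives a 55.0 kcal/mol barrier in electronic energy above the minimum at the reactant end of the path at B3LYP-D3(BJ)/def2-SVP in the gas phase. The other gives a 55.6 kcal/mol barrier in electronic energy above the minimum at the reactant end of the path at M06-2X/def2-TZVP//B3LYP-D3(BJ)/def2-SVP in the gas phase. The reference value for these notes is a 55.1 kcal/mol barrier in electronic energy above the minimum at the reactant end of the path at ωB97M-V/def2-TZVP//B3LYP-D3(BJ)/def2-SVP in the gas phase. The blind forecast of 38.0 kcal/mol for the barrier in electronic energy above the minimum at the reactant end of the path at ωB97M-V/def2-TZVP//B3LYP-D3(BJ)/def2-SVP in the gas phase was 17.1 kcal/mol too low.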